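The drawing `C[CH2:2][O:8][NH:1]C(N)N>>C[CH2:2][N@H+:1](C(N)N)[O-:8]` puts an ethyl group on O8, attached through its methylene carbon C2, while N1, bonded directly to O8, carries one hydrogen and a diaminomethyl carbon. The class of this step gathers steps that start from one molecule, drawn from two public data sets and recomputed at one level, in each of which, as here, a carbon-nitrogen bond forms and a carbon-oxygen bond breaks. Of a structure only the changing bonds, and which of them have an atom in common, decide on membership; 10 non-hydrogen atoms is the largest member's size. The reactant is a single acyclic molecule with no formal charge on any atom. O8 has two bonds and no hydrogen, and it links C2 to N1, so the two atoms that become bonded stand one atom apart in the chain. C2 bears a methyl group and two hydrogens besides O8. The diaminomethyl carbon on N1 bears one hydrogen and two amino groups, and its three nitrogen neighbours include N1. Two bonds change, and C2 is the atom they share: C2-N1 forms and C2-O8 breaks, and the ethyl group changes its attachment from O8 to N1. The product has the new C2-N1 bond: N1 now bears C2, O8, one hydrogen and the diaminomethyl carbon, with a formal positive charge, and O8, attached to N1 alone, bears a formal negative charge. With four different substituents, N1 is a stereocentre in the product, drawn with one defined configuration. B3LYP-D3(BJ)/def2-SVP, gas phase, for energies, geometries and harmonic frequencies alike; in this class one molecule passes through the saddle point, and both barriers count from the minimum at the reactant end of the path. Zero-point energy is what a molecule's vibrations keep at absolute zero; a barrier takes in its change from starting point to saddle point. For this step the calculation gives 75.6 kcal/mol in electronic energy and 73.5 kcal/mol with zero-point energy: its correction is -2.1 kcal/mol. Four in five of 111 counted steps of the class show a correction from -2.2 kcal/mol to -1.4 kcal/mol, median -1.9 kcal/mol; this step's correction lies inside that range. A margin of 0.5 kcal/mol around the electronic barrier less 1.9 kcal/mol took in at least four in five of these steps: keep it for a further step. Checked on this step itself: 73.7 kcal/mol from the rule, 73.5 kcal/mol from the calculation, a distance of 0.2 kcal/mol, inside the margin.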